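Read as drawn, the first reactant `C[Si](C)(C)[C:1]#[N+:8][O-:9]` is a linear three-atom unit, C1, N8 and O9, with a trimethylsilyl group on C1, a formal positive charge on N8 and a formal negative charge on O9. The second reactant `C[C:4]1=[CH:7]C1` is a three-membered carbon ring whose double bond joins C4 and C7. C4 carries a methyl group, and C7 carries a hydrogen atom. The ends of the double bond are therefore unlike, and so are the ends of the three-atom unit, which leaves two ways of joining them.

In the path named methyl-bearing carbon at carbon, C1-C4 forms and O9-C7 forms, giving `C[C@:4]12C[C@H:7]1[O:9][N:8]=[C:1]2[Si](C)(C)C`. In the path named methyl-bearing carbon at oxygen, C1-C7 forms and O9-C4 forms, giving `C[C@]12C[C@H]1C([Si](C)(C)C)=NO2`. In each path the reacting atoms form a ring of five atoms at the transition state.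

The forecaster reasoned that the filled pi orbital of the ring alkene would interact chiefly with the empty orbital of the three-atom unit. It reasoned that this empty orbital would have its main lobe on C1. The forecaster thought that the methyl group on C4 would push the main lobe of the filled orbital onto C7. It also expected that the silyl group would sit more comfortably beside the hydrogen-bearing C7 than beside the methyl-bearing C4, and that the small oxygen end would tolerate the substituted carbon. The forecaster judged that the two arguments would reinforce each other, and it expected that the path with oxygen at C4 would win by a clear margin.

For the numbers that follow, energies are given in electronic energy at ωB97M-V/def2-TZVP//B3LYP-D3(BJ)/def2-SVP in the gas phase, unless something else is named, and a barrier is counted from the separated molecules. On the order of the two barriers, the blind forecast that the methyl-bearing carbon at oxygen path would have the lower barrier holds: the barrier in electronic energy above the separated molecules at ωB97M-V/def2-TZVP//B3LYP-D3(BJ)/def2-SVP in the gas phase on the methyl-bearing carbon at oxygen path, 14.6 kcal/mol, is lower than that on the methyl-bearing carbon at carbon path, 17.1 kcal/mol. The blind forecast of 2.5 kcal/mol for the gap by which the methyl-bearing carbon at oxygen path would lie below the other, both barriers taken in electronic energy above the separated molecules at ωB97M-V/def2-TZVP//B3LYP-D3(BJ)/def2-SVP in the gas phase, came out exactly right, which counts as a hit.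

The geometries of the two saddle points come next. The optimised structure of one has lengths of 2.24 Å for C1-C4 and 2.28 Å for O9-C7 at the transition state of the methyl-bearing carbon at carbon path. Its rival shows lengths of 2.21 Å for C1-C7 and 2.36 Å for O9-C4 at the transition state of the methyl-bearing carbon at oxygen path. As to position along the path, the transition state is early in both paths.

The verdict of the calculation is that the methyl-bearing carbon at oxygen path is favoured over the methyl-bearing carbon at carbon path, of the paths computed. In terms of the gap, the barrier in electronic energy above the separated molecules at ωB97M-V/def2-TZVP//B3LYP-D3(BJ)/def2-SVP in the gas phase of the methyl-bearing carbon at oxygen path lies 2.5 kcal/mol below that of the methyl-bearing carbon at carbon path.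

What sets the saddle points apart can be asked atom by atom; the charges are IAO charges and the bond orders are of Wiberg's kind, in the IAO basis, at B3LYP-D3(BJ)/def2-SVP. At the silyl-bearing carbon, the charge on C1 at the transition state of the methyl-bearing carbon at carbon path, -0.27 e, and that at the transition state of the methyl-bearing carbon at oxygen path, -0.26 e, are about the same. At the oxygen end, the charge on O9 at the transition state of the methyl-bearing carbon at carbon path, -0.30 e, is more positive than that at the transition state of the methyl-bearing carbon at oxygen path, -0.33 e. On the alkene carbons, the one saddle point carries -0.02 e on C4 at the transition state of the methyl-bearing carbon at carbon path and -0.12 e on C7. The other carries 0.06 e on C4 at the transition state of the methyl-bearing carbon at oxygen path and -0.20 e on C7.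

For the product side, the reaction energy in electronic energy between the separate, relaxed molecules of the two sides at ωB97M-V/def2-TZVP//B3LYP-D3(BJ)/def2-SVP in the gas phase on the methyl-bearing carbon at oxygen path, -59.4 kcal/mol, is lower than that on the methyl-bearing carbon at carbon path, -57.3 kcal/mol. At the level of the geometries themselves, the barrier in electronic energy above the separated molecules at B3LYP-D3(BJ)/def2-SVP in the gas phase on the methyl-bearing carbon at oxygen path, 10.3 kcal/mol, is lower than that on the methyl-bearing carbon at carbon path, 12.5 kcal/mol.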